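Let us begin at the reactant end of the path, before any bond has started to change. Take the step as drawn, with its reacting atoms labelled: `COc1cc[n:9][c:2]([N:6]=[N+:8]=[N-:4])c1>>COc1cc[n:9]2[c:2](c1)[n:6][n:8][n:4]2`. The step drawn here, read from left to right, is an azide-tetrazole ring closure.

What do you have at the reactant end? One neutral molecule, `COc1cc[n:9][c:2]([N:6]=[N+:8]=[N-:4])c1`, built on a six-membered pyridine ring of one nitrogen, N9, and five carbons. C2 is the ring carbon right next to N9, and it carries the azide group. Look at that group atom by atom: N6 is bonded to C2, N8 is the central nitrogen with a formal plus charge, and N4 is the terminal nitrogen with a formal minus charge. The three stand in an open chain, drawn with double bonds from N6 to N8 and from N8 to N4.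

What else sits on or next to the reacting atoms? N9 bears no substituent: its two ring neighbours are C2 and a carbon that carries hydrogen. The other ring neighbour of C2 is also a carbon with hydrogen, and the next atom round the ring is the carbon with the methoxy group. That carbon stands opposite N9 in the ring, two bonds away from C2. The methoxy group keeps its place at both ends of the step.

Now go to the other end, the product `COc1cc[n:9]2[n:4][n:8][n:6][c:2]2c1`. Which bond is new? N4 is now bonded to N9: the N9-N4 bond forms, and it is the one new bond of the step. Which bonds break? As drawn, none: N6 is still bonded to C2, and N8 is still bonded to N4. Count the new ring: N9, C2, N6, N8 and N4, five atoms, a tetrazole ring. It shares N9 and C2 with the six-membered ring, so the product is a fused system of nine ring atoms. N9 now has three ring bonds, to C2, to N4 and to its carbon neighbour. The drawn product carries no formal charges. Reactant and product hold the same atoms, so the step is an isomerisation.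

Where along this path does the saddle point lie?

How far a bond has come means the share that it has made of its change in Wiberg bond order between the path's two ends; energies are electronic, at B3LYP-D3(BJ)/def2-SVP, in the gas phase, counted from the minimum at the reactant end of the path. This step's barrier is 20.1 kcal/mol and its reaction energy +1.4 kcal/mol. The saddle point has N9-N4 at 1.99 Å (bond order 0.44). The forming bond has come 36% of its way at the saddle point; the 382 steps of its class computed alike show a median of 36%, eight of ten between 23% and 39%: this step lies inside that span. These steps split at their median reaction energy, +0.9 kcal/mol: the half with the lower reaction energies has its saddle points at a median of 25%, the other half at 38%: in this class the bonds have come less far at the saddle points of the steps with the lower reaction energies; this step is of the half with the higher reaction energies. Taken class by class, 87 classes computed alike: the classes' saddle points lie at a median of 27% in the third with the most downhill median reaction energies (-107.9 kcal/mol to -31.5 kcal/mol), 39% in the middle third, 51% in the third at the uphill end (-9.5 kcal/mol to +39.7 kcal/mol); this step's class, at +0.9 kcal/mol, belongs to the last third; for related steps textbooks know this direction, the more downhill the earlier the saddle point, as the Hammond postulate. In this step's class the bonds have come within 13 points of the class's median in eight of ten or more of the steps: so much to allow for on a next step of the class; less far the lower that next step's reaction energy. This step's reaction energy is better taken from ωB97M-V/def2-TZVP, which on the same geometries gives -4.3 kcal/mol. In electronic energy the step is therefore downhill, not uphill. At ωB97M-V/def2-TZVP the median reaction energy for this step's class would be about -5 kcal/mol in place of +0.9 kcal/mol, so over half of the steps counted for it are downhill, not uphill.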